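`C[N:1]=[N+:8]=[N-:4].Fc1cc(F)cc([C:2]#[CH:7])c1`

A methyl group sits on N1 of the azide `C[N:1]=[N+:8]=[N-:4]`, the end drawn without formal charge; N8 carries a formal positive charge and N4, with no substituent, a formal negative charge. In the partner `Fc1cc(F)cc([C:2]#[CH:7])c1`, a triple bond joins C2 and C7: C2 bears a phenyl ring with fluorine atoms at both meta positions, and C7 is the terminal carbon with its one hydrogen. The product side holds a single molecule, `C[n:1]1[n:8][n:4][c:2](-c2cc(F)cc(F)c2)[cH:7]1`. As drawn, from left to right, this step is a 1,3-dipolar cycloaddition of an azide to an alkyne. Two bonds are new on the product side: N1-C7 and N4-C2. They close a ring of five atoms, running N1, N8, N4, C2, C7, and the two separate molecules become one triazole. The triple bond between C7 and C2 of the alkyne is gone, and those two carbons stand as neighbours in the ring. The nitrogen chain of the azide, drawn with two double bonds, is gone as well, along with its formal charges: N1, N8 and N4 stand in the ring as an uncharged run of three nitrogen atoms. The methyl group on N1 and the difluorophenyl ring on C2 flank C7, whose hydrogen is the one ring hydrogen of the product. Electronic energies in the gas phase are used throughout; the geometries come from B3LYP-D3(BJ)/def2-SVP and stay the same at both levels; by reaction energy is meant the difference between the separate, relaxed molecules of the two sides. At M06-2X/def2-TZVP this step's reaction energy is -73.9 kcal/mol; at ωB97M-V/def2-TZVP it is -77.0 kcal/mol: the reaction energy shifts by -3.1 kcal/mol. For this class (427 counted steps), shifts run from -4.5 kcal/mol to -3.1 kcal/mol in eight cases of ten, with a median of -3.5 kcal/mol; this step is among those counted and lies at the upper end of that span. With a further step of this class in hand, take 3.5 kcal/mol off the value at M06-2X/def2-TZVP, and the result estimates that step's reaction energy at ωB97M-V/def2-TZVP, with a margin of 1.0 kcal/mol (how far that span reaches from its median); that margin is on the change of level alone. Worked on this step, -73.9 kcal/mol less 3.5 kcal/mol makes -77.4 kcal/mol; the value computed at ωB97M-V/def2-TZVP is -77.0 kcal/mol, a gap of 0.4 kcal/mol, inside the margin.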